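Two ring methylene groups flank the reacting carbon in this drawing, and that carbon carries no hydrogen: `COCC1CC[C:2](=[O+:3][O-:9])CC1>>COCC1CC[C:2]2(CC1)[O:3][O:9]2`. The step drawn here, read from left to right, is a closure of a carbonyl oxide to a dioxirane. The starting molecule is built on a six-membered carbon ring, with C2 as one of its atoms. Counting two methylene groups round the ring from C2 in either direction leads to the same ring carbon, which bears a methoxymethyl group. Outside the ring, C2 has a double bond to O3. O3 carries a formal positive charge and a single bond to O9. O9 is a terminal oxygen with a formal negative charge, bonded to nothing else. The new bond is C2-O9, joining the carbon to that terminal oxygen. C2-O3 drops to a single bond. The product has a new three-membered ring made of C2, O3 and O9, and both formal charges are gone. C2 now bears two oxygens and is the one atom shared by the two rings. In this class one molecule passes through the saddle point; level, geometries and harmonic frequencies: B3LYP-D3(BJ)/def2-SVP, gas phase; both barriers count from the reactant at its lowest located minimum. The zero-point energy is the vibrational energy left at absolute zero; the saddle point's share less the starting point's is added to the electronic barrier. The correction of -0.8 kcal/mol carries this step's electronic barrier, 24.1 kcal/mol, to the barrier with zero-point energy, 23.3 kcal/mol. Over 32 counted steps of the class: a median correction of -0.9 kcal/mol, -1.4 kcal/mol to -0.7 kcal/mol for four in five; this step's correction lies inside that range. The electronic barrier of a further step, lowered by 0.9 kcal/mol, estimates the barrier with zero-point energy; the margin, 0.5 kcal/mol, was enough for at least four in five counted steps. The rule's answer for this step is 23.2 kcal/mol, the calculated barrier 23.3 kcal/mol; they part by 0.1 kcal/mol: inside the margin.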